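The answer begins with the groups beside the moving bond, read from this drawing: `O=c1[nH]c2ccc(Cl)[cH:5][c:3]2[c:2](-[c:4]2[cH:7]ccc[c:11]2[Cl:12])[c:6]1[CH2:1][CH:9]=O`. Around C2-C4, C11 bears a chlorine, C7 bears a hydrogen, C6 bears a methylene carbon and C3 belongs to a fused ring. The moving part is C2-C4, the single link from the six-membered lactam ring of the quinolinone to the chlorophenyl ring. The motion is a biaryl-type turn through the plane. The arm on C6 runs through the methylene C1 to the aldehyde carbon C9. Both geometries and energies rest on OrbMol v2 (a neural network potential). A forecast made from the drawing alone comes first, and the calculation then tests it.

The forecaster took the bond as crowded on both sides, with the methylene at C6 and the peri hydrogen H5 on the core facing H7 and Cl12 on the aryl ring. For the start it reasoned that the rings sat almost perpendicular, as the contacts left no reason to flatten and overlap between the rings gained little. It let the angle fall a little short of a right angle, as the aldehyde arm could lean and its carbonyl could touch the ring face or the chlorine weakly. It judged the drawn passage the easier of the flat routes, with chlorine passing the small H5 and H7 passing the methylene, while the chlorine and the methylene never met. Both contacts still looked severe at once, the chlorine against H5 taking the main cost and H7 against the methylene adding a good deal. Relief, it thought, lay in opening the angles at C2 and C4, bending the link out of plane, buckling both rings and swinging the aldehyde arm away, a help it rated as modest. It then likened the case to a hindered aryl naphthalene and committed to a barrier on that model.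

How much energy does the passage cost? Numbers mean gas-phase electronic energy, counted from the first minimum, where nothing else is named. The calculation yields a climb of 38.8 kcal/mol in electronic energy to the saddle point. The path began from a single starting conformer. On the barrier in electronic energy the forecaster offered 24.0 kcal/mol, which is 14.8 kcal/mol too low. Adding thermal terms gives 39.9 kcal/mol as the free energy of activation at 298 K (low modes after Grimme).

What lies on the far side of the turn? The second minimum sits 1.7 kcal/mol above the first in electronic energy, and from there the molecule faces a barrier of 37.1 kcal/mol in electronic energy for the way back. The free energy of the step at 298 K comes to 1.5 kcal/mol. The potential approximates ωB97M-V/def2-TZVPD. The torsion angle C6-C2-C4-C11 is 168° in the transition state.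

What does the molecule look like at the top of the climb? At the transition state C6 faces C7 and C3 faces C11. The twist about C2-C4 reads 17° in the transition state, against about 75° at the start and about 80° at the end. On the twist at the start the forecaster offered 84°, which is about 9° too wide. The contacts named in the forecast can now be read as distances. Where C6 passes C7, H1···H7 closes to 1.92 Å in the transition structure, and where C3 passes C11, H5···Cl12 closes to 2.44 Å at the saddle. A turn about C1-C6 comes with the motion, and the torsion C9-C1-C6-C2 measures -34° in the transition structure. C2-C4 goes from 1.49 Å through 1.51 Å at the saddle to 1.49 Å. The passage with C6 facing C11 was not computed.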